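Question: which bonds change between which atoms in the step `C/[N+:2]([CH2-:3])=[CH:7]\C#N.C/[CH:5]=[CH:6]/C#N>>C[N:2]1[CH2:3][C@H:5](C)[C@@H:6](C#N)[C@H:7]1C#N`, and what does the calculation give for its barrier and for a next step of its class?

A methyl group sits on N2 of `C/[N+:2]([CH2-:3])=[CH:7]\C#N`, and N2 carries the formal positive charge. One neighbour of N2 is C3, a methylene end with the formal negative charge and no further substituent. The other is C7, which bears one hydrogen and a cyano group and is joined to N2 by the drawn double bond. In `C/[CH:5]=[CH:6]/C#N`, C5 and C6 are the two ends of a double bond: C5 bears a methyl group and one hydrogen, C6 a cyano group and one hydrogen, and the methyl and cyano groups stand trans across the C6-C5 bond as drawn.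

The step drawn here, read from left to right, is a 1,3-dipolar cycloaddition of an azomethine ylide to an alkene.

C3 and C7 are the two ends of the three-atom unit of the ylide, with N2 in its middle, and C5 and C6 are the two ends of the alkene. Two bonds form. C7-C6 forms between the two cyano-bearing carbons, and C3-C5 forms between the methylene end and the methyl-bearing carbon. C6-C5 drops to a single bond, and so does N2-C7. What is new in `C[C@H:5]1[CH2:3][N:2](C)[C@H:7](C#N)[C@@H:6]1C#N` is a saturated five-membered ring of one nitrogen and four carbons, uncharged, with three adjacent stereocentres at C5, C6 and C7: C5 now bears its methyl group inside this ring, and C6 and C7 their cyano groups. The transition state of this step has the endo shape.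

The geometries come from B3LYP-D3(BJ)/def2-SVP; the barriers, electronic energies in the gas phase, count from the complex of the two partners. Counted from the separated molecules this step's barrier at B3LYP-D3(BJ)/def2-SVP is negative, -3.0 kcal/mol: the two first bind to a complex 7.6 kcal/mol below them, and the saddle point still lies below where they started; so the barriers here count from that complex. Keep basis-set superposition in mind: with a double-zeta basis, partners that sit close use each other's basis functions, so the complex and the saddle point both come out a few kcal/mol too low relative to the separated molecules. This step's barrier is 4.6 kcal/mol at B3LYP-D3(BJ)/def2-SVP and 6.6 kcal/mol at ωB97M-V/def2-TZVP: it moves by +2.0 kcal/mol. That move has a median of +1.5 kcal/mol in its class (308 steps computed alike) and runs from +0.4 kcal/mol to +2.5 kcal/mol in eight of ten: this step lies inside that span. A next step of this class computed alike: its barrier at B3LYP-D3(BJ)/def2-SVP plus the class's median, give or take 1.1 kcal/mol, is what to expect at ωB97M-V/def2-TZVP: it held in eight of ten or more of these steps. For this step too the sum came within the allowance: 6.1 kcal/mol, 0.5 kcal/mol from its barrier at ωB97M-V/def2-TZVP; without the median added the miss is 2.0 kcal/mol; this step is one of the 308 steps counted.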